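Start with the groups at the reacting atoms of this reaction: `C[C:1](=[O:4])[C:5](C(F)F)=[C:10]=[O:6].C[CH:7]=[O:3]>>C[C:1]1=[C:5](C(F)F)[C:10](=[O:6])[O:3][C@H:7](C)[O:4]1`. As drawn, from left to right, this step is a [4+2] cycloaddition of an alpha-oxoketene with a carbonyl compound to a 1,3-dioxin-4-one. What do you see on the left? In `C[C:1](=[O:4])[C:5](=[C:10]=[O:6])C(F)F`, C1 carries a methyl group and the oxygen O4. Its neighbour C5 carries a difluoromethyl group and is double-bonded to C10, the ketene carbon, which ends in O6. And the partner? `C[CH:7]=[O:3]` is acetaldehyde: C7 carries a methyl group and a hydrogen, and it is double-bonded to O3. What stands on the right? `C[C:1]1=[C:5](C(F)F)[C:10](=[O:6])[O:3][C@H:7](C)[O:4]1` is one molecule with a ring of six atoms. Which bonds are new? There are two: O4-C7 forms, and C10-O3 forms. Is any link between two atoms lost? None is. Instead, O4-C1 drops to a single bond, C5-C10 drops to a single bond, and C7-O3 drops to a single bond, while C1-C5 rises to a double bond. What sits at the new bonds? C7 is now a stereocentre, drawn with one configuration, and carries a hydrogen, a methyl group, O3 and O4. C10 carries O6, O3 and C5. A reaction energy is the difference between the separate, relaxed molecules of the two sides; only the level of the energy changes: the geometries are those of B3LYP-D3(BJ)/def2-SVP; electronic energies in the gas phase are used throughout. This step's reaction energy reads -37.2 kcal/mol at M06-2X/def2-TZVP and -35.3 kcal/mol at ωB97M-V/def2-TZVP: a shift of +1.9 kcal/mol. Within the class, over 473 counted steps, shifts run from +1.2 kcal/mol to +2.5 kcal/mol in eight cases of ten, with a median of +1.9 kcal/mol; this step is among those counted and lies inside that span. With a further step of this class in hand, its reaction energy at M06-2X/def2-TZVP plus 1.9 kcal/mol stands for the one at ωB97M-V/def2-TZVP, usually to within 0.7 kcal/mol, that span's farthest reach from its median; what the margin covers is the shift's spread among the counted steps, not the error of either level. On this step -37.2 kcal/mol plus 1.9 kcal/mol gives -35.3 kcal/mol, which is the value computed at ωB97M-V/def2-TZVP to the tenth.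

How often such an estimate holds was counted on some computed cases of the class; for further cases it may hold less often.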